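`C[Si](C)(C)[C:4]#[N+:5][O-:8].C1[CH:9]=[CH:1]1`

Notes to self, one ring-forming reaction with four members. Start at the reacting atoms and what sits on them. Every member has the same three-atom run C4, N5, O8, drawn with a triple bond between C4 and N5, a plus charge on N5 and a minus charge on O8. Every member also meets the same partner, `[CH:1]1=[CH:9]C1`, a three-membered ring whose double bond joins C9 and C1. C9 and C1 each carry one hydrogen, and the third ring atom is a methylene carbon. O8 carries nothing beyond N5, and N5 carries nothing beyond C4 and O8. The one place open to variation is the group on C4, directly on a reacting atom.

What stands there, as drawn? In the trimethylsilyl member, `C[Si](C)(C)[C:4]#[N+:5][O-:8]`, a silicon is bonded to C4, and that silicon holds three methyl groups. In the 4-methoxyphenyl member, `COc1ccc([C:4]#[N+:5][O-:8])cc1`, a benzene ring is bonded to C4, and the ring carbon with the oxygen lies opposite the ring carbon on C4. In the 3-chlorophenyl member, `[O-:8][N+:5]#[C:4]c1cccc(Cl)c1`, C4 again has a benzene ring on it, and here the carbon with the chlorine lies two ring bonds from the ring carbon on C4. In the ethyl member, `CC[C:4]#[N+:5][O-:8]`, an open chain is bonded to C4 through its methylene carbon. Sorting by the atom bonded to C4 gives three members with carbon and one with silicon. Sorting by shape gives two members with a six-membered ring on C4, one with an open carbon chain and one with a silicon centre.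

The bond changes are common to all four. Written out for the trimethylsilyl member, the reaction is `C[Si](C)(C)[C:4]#[N+:5][O-:8].C1[CH:9]=[CH:1]1>>C[Si](C)(C)[C:4]1=[N:5][O:8][C@@H:1]2C[C@H:9]12`, with `C[Si](C)(C)[C:4]1=[N:5][O:8][C@@H:1]2C[C@H:9]12` as the product. Two bonds form, C4-C9 and O8-C1. C9-C1 drops to a single bond, and C4-N5 is drawn as a double bond in the product. The product holds a five-membered ring of C4, N5, O8, C1 and C9, and that ring shares the edge between C9 and C1 with the three-membered ring. At the transition state the reacting atoms form a ring of five atoms in each member.

Open questions for these notes. How high is the barrier in each member? Do the three members with carbon on C4 stand apart from the member with silicon? Which other quantity changes from member to member along with the barrier? I take those quantities one at a time.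

Energies come in here. What follows is electronic energy at ωB97M-V/def2-TZVP on geometries from B3LYP-D3(BJ)/def2-SVP in the gas phase wherever nothing else is named, with each barrier counted from the separated molecules. The calculation lines the members up in rising order of the barrier in electronic energy above the separated molecules at ωB97M-V/def2-TZVP//B3LYP-D3(BJ)/def2-SVP in the gas phase: the 3-chlorophenyl member, 9.2 kcal/mol, and the 4-methoxyphenyl member, 9.6 kcal/mol, and the ethyl member, 9.8 kcal/mol, about the same; the trimethylsilyl member, 14.1 kcal/mol. The spread across the series comes to a range of 4.9 kcal/mol between the lowest and the highest value of the barrier in electronic energy above the separated molecules at ωB97M-V/def2-TZVP//B3LYP-D3(BJ)/def2-SVP in the gas phase in the series.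

Now the reaction energy, for the whole step from the separate molecules to the fused product. The members stand in rising order of the reaction energy in electronic energy between the separate, relaxed molecules of the two sides at ωB97M-V/def2-TZVP//B3LYP-D3(BJ)/def2-SVP in the gas phase: the 3-chlorophenyl member, -76.4 kcal/mol; the 4-methoxyphenyl member, -75.2 kcal/mol, and the ethyl member, -74.6 kcal/mol, about the same; the trimethylsilyl member, -59.8 kcal/mol.

Next, the geometry of the two forming bonds at the transition state. Take C4-C9, the bond at the carbon that holds the varied group. The optimised structures place the members in rising order of the length of C4-C9 at the transition state: the trimethylsilyl member, 2.20 Å; the 4-methoxyphenyl member, 2.27 Å, and the ethyl member, 2.27 Å, and the 3-chlorophenyl member, 2.28 Å, about the same. Then O8-C1, at the other end of the three-atom run. Here the computed structures stand in rising order of the length of O8-C1 at the transition state: the trimethylsilyl member, 2.32 Å; the 4-methoxyphenyl member, 2.41 Å, and the ethyl member, 2.42 Å, and the 3-chlorophenyl member, 2.43 Å, about the same.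

How far have the forming bonds come? A note on terms goes here: by bond order is meant the Wiberg bond order in the IAO basis, by charge the IAO charge, at B3LYP-D3(BJ)/def2-SVP. In the calculation, on average the two forming bonds stand at 25% of their change in bond order at the transition state of the trimethylsilyl member, and on average the two forming bonds stand at 21% of their change in bond order at the transition state of the 4-methoxyphenyl member. Beside these, on average the two forming bonds stand at 21% of their change in bond order at the transition state of the ethyl member, and on average the two forming bonds stand at 20% of their change in bond order at the transition state of the 3-chlorophenyl member. The transition state is early in all four members.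

How evenly do the two forming bonds change? The computed structures have a synchronicity of 0.88 at the transition state of the trimethylsilyl member, next to a synchronicity of 0.88 at the transition state of the 4-methoxyphenyl member. The other two have a synchronicity of 0.88 at the transition state of the ethyl member, next to a synchronicity of 0.87 at the transition state of the 3-chlorophenyl member.

One quantity remains: the charge on the atoms that meet. C4 is where the varied group sits, and the computed charges stand in rising order of the charge on C4 at the transition state: the trimethylsilyl member, -0.26 e; the 3-chlorophenyl member, 0.03 e, and the 4-methoxyphenyl member, 0.03 e, and the ethyl member, 0.03 e, about the same. O8 comes next, and the calculation shows O8 with a charge of -0.31 e at the transition state of the trimethylsilyl member beside O8 with a charge of -0.31 e at the transition state of the 4-methoxyphenyl member. The two remaining members have O8 with a charge of -0.33 e at the transition state of the ethyl member beside O8 with a charge of -0.30 e at the transition state of the 3-chlorophenyl member. Then the two ring carbons of the partner. The trimethylsilyl structure has C9 with a charge of -0.18 e at the transition state of the trimethylsilyl member and C1 with a charge of -0.12 e, and the calculation also shows C9 with a charge of -0.18 e at the transition state of the 4-methoxyphenyl member and C1 with a charge of -0.12 e. The computed structures also hold C9 with a charge of -0.18 e at the transition state of the ethyl member and C9 with a charge of -0.18 e at the transition state of the 3-chlorophenyl member.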